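Read the drawing first: `COC(=O)C[N:8]=[N+:7]=[N-:1].O=C[CH:6]=[CH2:3]>>COC(=O)C[N:8]1[N:7]=[N:1][C@@H:6](C=O)[CH2:3]1`. On the azide, N8 carries a methylene group that bears a methyl ester, and N1 is the free terminal nitrogen. On the alkene, C6 carries the aldehyde group and C3 is the bare methylene end. The new bonds are N8-C3 and N1-C6. A five-membered ring closes. As drawn, from left to right, this step is a 1,3-dipolar cycloaddition of an azide to an alkene.

What has to be known here? How high the climb to that ring lies, and where the ring ends relative to the start. The forecaster reasoned that the azide would have to bend and the alkene pyramidalize while two sigma bonds form. It reasoned that the aldehyde should bring the climb a little below that of an unactivated alkene. It thought the ester group on the methylene would raise the barrier slightly. For the end of the path, the forecaster reasoned that one pi bond of the alkene and one of the azide would become two sigma bonds. It expected a further gain from relieving the cumulated azide unit. It expected a cost from the aldehyde losing its conjugation with the former alkene. It concluded that the step should run clearly downhill.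

Any energy needs its terms stated: unless something else is named, an energy here is an electronic energy at ωB97M-V/def2-TZVP on geometries from B3LYP-D3(BJ)/def2-SVP in the gas phase and a barrier is counted from the separated molecules. How high, then, is the saddle point? The calculation gives a barrier of 13.8 kcal/mol in electronic energy above the separated molecules at ωB97M-V/def2-TZVP//B3LYP-D3(BJ)/def2-SVP in the gas phase. The blind forecast of 18.5 kcal/mol for the barrier in electronic energy above the separated molecules at ωB97M-V/def2-TZVP//B3LYP-D3(BJ)/def2-SVP in the gas phase came out 4.7 kcal/mol too high.

What else belongs beside that figure? Zero-point energy is the vibrational energy that a molecule keeps even at its lowest level. With that term included, the same saddle point stands at a barrier of 15.7 kcal/mol in electronic energy with zero-point energy above the separated molecules at ωB97M-V/def2-TZVP//B3LYP-D3(BJ)/def2-SVP in the gas phase. Enthalpy brings a barrier of 14.9 kcal/mol in enthalpy above the separated molecules at ωB97M-V/def2-TZVP//B3LYP-D3(BJ)/def2-SVP in the gas phase. What does free energy say? The harmonic treatment yields a barrier of 28.7 kcal/mol in free energy (harmonic, 1 atm) above the separated molecules at ωB97M-V/def2-TZVP//B3LYP-D3(BJ)/def2-SVP in the gas phase. And what of the low modes? Treated after Grimme, they deliver a barrier of 29.1 kcal/mol in free energy (low modes after Grimme, 1 atm) above the separated molecules at ωB97M-V/def2-TZVP//B3LYP-D3(BJ)/def2-SVP in the gas phase. One question remains, the standard state. The harmonic route now reaches a barrier of 26.8 kcal/mol in free energy (harmonic, 1 M) above the separated molecules at ωB97M-V/def2-TZVP//B3LYP-D3(BJ)/def2-SVP in the gas phase. The route after Grimme reaches a barrier of 27.2 kcal/mol in free energy (low modes after Grimme, 1 M) above the separated molecules at ωB97M-V/def2-TZVP//B3LYP-D3(BJ)/def2-SVP in the gas phase.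

Where does the step lead? The path ends with a reaction energy of -21.4 kcal/mol in electronic energy between the minima at the two ends of the path at B3LYP-D3(BJ)/def2-SVP in the gas phase. The same minima come to a reaction energy of -27.2 kcal/mol in electronic energy between the minima at the two ends of the path at ωB97M-V/def2-TZVP//B3LYP-D3(BJ)/def2-SVP in the gas phase. The separate molecules show a reaction energy of -29.5 kcal/mol in electronic energy between the separate, relaxed molecules of the two sides at ωB97M-V/def2-TZVP//B3LYP-D3(BJ)/def2-SVP in the gas phase. The blind forecast of -31.0 kcal/mol for the reaction energy in electronic energy between the separate, relaxed molecules of the two sides at ωB97M-V/def2-TZVP//B3LYP-D3(BJ)/def2-SVP in the gas phase came out 1.5 kcal/mol too low, which counts as a hit.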